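Which bonds change in this step, and how far does its computed barrier shift? Read from `C=C/[CH:3]=[N+:9](/C)[O-:6].C/[CH:1]=[N:2]/C>>C=C[C@H:3]1[N:9](C)[O:6][N:2](C)[C@H:1]1C`, a vinyl group and a hydrogen sit on C3, a methyl group sits on N9, and O6 is bonded to N9 alone; on the other partner, a methyl group and a hydrogen sit on C1, and a methyl group sits on N2. As drawn, from left to right, this step is a 1,3-dipolar cycloaddition of a nitrone to an imine. This way round is one of two ways in which these two partners could add; calculation alone does not settle which way such partners take in an experiment. The nitrone carries a formal positive charge on N9 and a formal negative charge on O6, and a double bond joins C3 to N9. The imine has a double bond between C1 and N2, and neither atom bears a formal charge. Two new bonds are drawn: C3-C1 forms between the two carbons, and O6-N2 forms between the oxygen of the nitrone and the nitrogen of the imine. C3-N9 drops to a single bond, and C1-N2 drops to a single bond. In the product N9 and O6 carry no formal charge. The product is a ring of the atoms C3, N9, O6, N2 and C1, with both C3 and C1 drawn as stereocentres. The saddle point has a ring of five reacting atoms and the exo shape. Each barrier stands above the separated molecules; every structure stays as optimised in the gas phase; a solvent model changes the energy alone; one level serves throughout, B3LYP-D3(BJ)/def2-SVP, and the energies are electronic. This step's barrier is 28.9 kcal/mol in the gas phase and 31.0 kcal/mol in a conductor-like polarizable continuum model of acetonitrile; the shift with the change of medium is +2.1 kcal/mol. In the class as counted, 63 steps, the shift of the barrier has +3.7 kcal/mol as its median and +2.4 kcal/mol to +4.8 kcal/mol as the span of eight in ten; this step does not belong to those counted and lies below that span; like most steps that carry a note of their own, this step was left out of the count. Turning to a further step of this class, add 3.7 kcal/mol to the value in the gas phase, and the result estimates that step's barrier in the conductor-like model of acetonitrile, plus or minus 1.3 kcal/mol, the farthest that the span runs from its median; that margin is on the change of medium alone. Carried out on this step, the rule gives 28.9 kcal/mol plus 3.7 kcal/mol, that is 32.6 kcal/mol, and the calculation in the conductor-like model of acetonitrile has 31.0 kcal/mol, so that 1.6 kcal/mol lies between the two, outside the margin; had nothing been added, 2.1 kcal/mol would lie between the two.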